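Let us put the starting material on the board, `CC(C[N:2]=[CH2:3])C[NH2:1]`, and read what is drawn. At one end of the chain sits a primary amine, N1, carrying H1. At the other end sits an imine: N2 doubly bonded to the terminal methylene carbon C3. Between the two nitrogens run three carbons, a methylene group on each side of a central carbon that bears a methyl group. The product is `CC1C[N:2]([CH3:3])[NH:1]C1`, a five-membered ring with two neighbouring nitrogens, one of them now carrying a methyl group.

Which bonds have to change to get there? N2-N1 forms, and that closes the ring. C3-H1 forms, and that makes the new methyl group. N1-H1 breaks. C3-N2 drops to a single bond. The reacting atoms N1, H1, C3 and N2 make a ring of four atoms at the transition state.

What would one expect from the drawings alone? The forecaster reasoned that a hydrogen passed around such a tight four-centre arrangement should be costly. It reasoned further that N1 attacks the nitrogen end of the imine, whereas the carbon end should be the natural place for attack. The forecaster thought that the tether would bring N1 within reach of N2 and would take something off the cost. From this it expected a high barrier. On the sequence, the forecaster pictured the lone pair of N1 building the bond to N2 first, and it expected C3 to pick up H1 only afterwards. The forecaster committed to a path that would run in two stages. It argued that the ring should be mostly in place before the hydrogen moves, so the transition state should be late.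

Now we walk along the computed path. Two conventions go on the board before any number: the level is B3LYP-D3(BJ)/def2-SVP in the gas phase and the energies are given in electronic energy, unless something else is named; a barrier is counted from the minimum at the reactant end of the path, and bond orders are Wiberg bond orders in the IAO basis.

We stop in the middle of the stretch and look at the two nitrogens on one side and at H1 on the other: 51% into the stretch of the path in which the bonds change, the electronic energy at B3LYP-D3(BJ)/def2-SVP in the gas phase stands at 79.2 kcal/mol above the minimum at the reactant end of the path; C3-H1 is 1.98 Å long (bond order 0.12), N2-N1 is 1.63 Å long (0.71), N1-H1 is 1.05 Å long (0.77).

Where does the top of the hill lie from here? The transition state comes at 62% of the stretch of the path in which the bonds change. The climb to it comes out as a barrier of 80.9 kcal/mol in electronic energy above the minimum at the reactant end of the path at B3LYP-D3(BJ)/def2-SVP in the gas phase. A single point on the same geometry gives a barrier of 79.0 kcal/mol in electronic energy above the minimum at the reactant end of the path at ωB97M-V/def2-TZVP//B3LYP-D3(BJ)/def2-SVP in the gas phase. On the height, the blind forecast of 40.0 kcal/mol for the barrier in electronic energy above the minimum at the reactant end of the path at B3LYP-D3(BJ)/def2-SVP in the gas phase came out 40.9 kcal/mol too low.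

As for the place of the saddle point among the bond changes, the blind forecast that the transition state would be late does not hold: judged by how far the bond changes have come, the transition state is central.

What is the order of events? For the ring bond, N2-N1 reaches half of its change at 38% of the stretch of the path in which the bonds change. For the hydrogen leaving its nitrogen, N1-H1 reaches half of its change at 74% of that stretch. Along the path N1-H1 and C3-H1 change together. The sequence: the blind forecast that N2-N1 would change before N1-H1 along the path holds: along the path N2-N1 changes before N1-H1. The forecast that the path would run in two stages does not hold: the path runs in one stage.

What remains is to see where H1 stands near the product end, between N1 and C3: 95% into the stretch of the path in which the bonds change, the electronic energy at B3LYP-D3(BJ)/def2-SVP in the gas phase stands at 37.7 kcal/mol above the minimum at the reactant end of the path; C3-H1 is 1.19 Å long (bond order 0.86), N2-N1 is 1.51 Å long (0.97), N1-H1 is 1.69 Å long (0.09).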